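A: The rings and their groups stay the same on both sides of the step: a benzene ring with an ethoxy group and an ethyl group, and a fused bicyclic ring with its methyl groups and a branched pentyl group.

B: Here is the molecule: `[n:9]1[c:5]([c:8]([CH3:4])cc2n1c(cc2C(CC)CC)C)-[c:6]1[cH:7]cc(OCC)c[c:2]1[CH2:3]C`. The moving part is C5-C6, which links C6 of the benzene ring to C5 of the fused ring.

A: No bond forms or breaks: this is a turn around the bond that joins two aromatic rings, by way of the flat form.

B: Which atoms flank that axis? Of the four atoms beside the axis, C2 bears a methylene carbon, C7 bears a hydrogen, C8 bears a methyl group and N9 is bare.

A: And what lies behind the numbers in this account? The geometries and energies were produced by OrbMol v2 (a neural network potential).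

B: Which neighbours meet on the way through? Going through the plane brings C8 past C7 and N9 past C2.

A: The passage with C8 facing C2 was not computed.

B: The forecaster, given only the drawing and the motion, judged that the methyl group on C8 and the ethyl group on C2 would collide at any modest twist, with little conjugation on offer to pull the rings flat. It therefore placed the start near perpendicular, a little off square as the sides of the axis are unequal. It took the computed route as the favourable flat passage, with the bulky groups ending on opposite sides. It ranked the methyl group against H7 as the costlier contact, one that would bend the exocyclic bonds and widen the angles at the axis. It judged the ethyl group against N9 as milder, as a lone pair takes less room than a carbon-hydrogen bond, and the ethyl group could also turn its terminal carbon out of the plane and leave a hydrogen pointing at N9. It then set the barrier clearly below that of a biaryl with a hydrogen-bearing carbon in place of N9, yet well above that of a singly substituted one, with some conjugation returning at the flat form to help a little.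

A: Now to the calculation. The scale is gas-phase electronic energy, from the first minimum.

B: The path runs through a saddle point 11.2 kcal/mol above the start.

A: The path was traced from a single starting conformer.

B: How did the forecast do? On the barrier the forecaster named 12.5 kcal/mol, which is 1.3 kcal/mol too high.

A: What separates the minima? The end minus the start comes to 0.1 kcal/mol, and the two count as level.

B: Which method stands behind those energies? The potential aims to copy ωB97M-V/def2-TZVPD.

A: How does the geometry run along the path? The twist of one ring against the other reads 1° at the saddle point, against about 70° at the start and about 75° at the end.

B: What did the forecast say there? On the twist at the start the forecaster said 78°, which is about 8° too wide.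

A: Which contacts mark the top of the path? Where C8 passes C7, H4···H7 closes to 1.92 Å at the saddle point. Where N9 passes C2, the nearest approach is N9···H3 at 2.27 Å.

B: What happens at the axis itself? C5-C6 is 1.49 Å at the start, 1.51 Å in the transition state and 1.49 Å at the end. At the saddle point the angle C5-C6-C2 comes to 124°; it is 122° at the start and 121° at the end.

A: And the torsion across the ring atoms? At the saddle point the torsion C8-C5-C6-C2 comes to -179°.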